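Can you walk me through this reaction, `FC(F)C1(C(F)F)C[C:4](=[S:3])C1.C[C:8](=[O:6])[O:1][OH:2]>>FC(F)C1(C(F)F)C[C:4](=[S:3]=[O:2])C1.C[C:8]([OH:6])=[O:1]`, from one end of the path to the other?

The step drawn here, read from left to right, is an oxidation of a thiocarbonyl compound at sulfur to a sulfine (a thiocarbonyl oxide) by a peracid.

Gladly; begin at the reactant end, with the two molecules as drawn. In `FC(F)C1(C(F)F)C[C:4](=[S:3])C1` the ring has four atoms. C4 is one of them, and it carries S3 through a double bond. The ring carbon across from C4 bears two difluoromethyl groups. In `C[C:8](=[O:6])[O:1][OH:2]` C8 carries a methyl group, a doubly bonded O6 and a singly bonded O1; O1 is joined to O2, and O2 carries H2.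

Now compare the two sides of the arrow. S3 gains O2, so S3-O2 forms. H2 moves from O2 to O6, so O2-H2 breaks and H2-O6 forms. O2-O1 breaks as well. That makes two bonds that form and two that break. On the right of the arrow, O1-C8 rises to a double bond and C8-O6 drops to a single bond.

The path has a single stage. Where on the path does the transition state lie? 44% of the stretch of the path in which the bonds change lies before the transition state.

One convention holds for every energy below: unless something else is named, barriers are counted from the complex of the two partners and given in electronic energy, in the gas phase, at B3LYP-D3(BJ)/def2-SVP. Bond orders are Wiberg bond orders in the IAO basis.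

Now take O2, the atom that passes from O1 to S3, and look at its bonds S3-O2 and O2-O1, with O2-H2 and H2-O6 beside them: 44% into the stretch of the path in which the bonds change, the electronic energy at B3LYP-D3(BJ)/def2-SVP in the gas phase stands at 15.0 kcal/mol above the complex of the two partners; S3-O2 is 2.11 Å long (bond order 0.49), H2-O6 is 1.63 Å long (0.16), O2-H2 is 1.01 Å long (0.70), O2-O1 is 1.87 Å long (0.47). The step has a barrier that comes to 15.0 kcal/mol above the complex of the two partners, in electronic energy at B3LYP-D3(BJ)/def2-SVP in the gas phase. Beside it stands a barrier that comes to 23.1 kcal/mol above the complex of the two partners, in electronic energy at ωB97M-V/def2-TZVP//B3LYP-D3(BJ)/def2-SVP in the gas phase.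

How far have the four bonds come at the transition state? At the transition state the four forming and breaking bonds stand, on average, at 29% of their change in bond order; under 40% counts as early and over 60% as late, so it is early; the per cent of the stretch measures something else, the place on the way. Which stands further along there, O2-O1 or O2-H2? At the transition state, O2-H2 is less advanced than O2-O1. And S3-O2 against H2-O6? S3-O2 is further along than H2-O6 at the transition state.

Do the bonds change together or one after the other? Along the path O2-O1 changes before O2-H2. Next, the pair S3-O2 and H2-O6. Along the path H2-O6 lags behind S3-O2. Do the two bonds to H2 move as a pair? Along the path H2-O6 and O2-H2 change together.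

At which place on the path do O2-O1 and S3-O2 each reach the middle of their change? O2-O1 has made half of its change by 43% of the stretch of the path in which the bonds change, and S3-O2 has made half of its change by 54% of that stretch. And the two bonds to H2, O2-H2 and H2-O6? O2-H2 has made half of its change by 85% of that stretch, and H2-O6 has made half of its change by 84% of that stretch.

H2 is the atom to watch now: 98% into the stretch of the path in which the bonds change, the electronic energy at B3LYP-D3(BJ)/def2-SVP in the gas phase stands at 17.2 kcal/mol below the complex of the two partners; S3-O2 is 1.65 Å long (bond order 1.11), H2-O6 is 1.01 Å long (0.67), O2-H2 is 1.55 Å long (0.18), O2-O1 is 2.29 Å long (0.03). From the point at 98% of that stretch the energy has 27.6 kcal/mol yet to fall to the minimum at the product end of the path. Last comes a -44.8 kcal/mol reaction energy between the minima at the two ends of the path, in electronic energy at B3LYP-D3(BJ)/def2-SVP in the gas phase. Oxidised sulfur needs a larger basis than def2-SVP. B3LYP-D3(BJ)/def2-SVP puts this step's reaction energy too high: on the same geometries ωB97M-V/def2-TZVP gives -52.3 kcal/mol.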